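In `N/N=[C:8](/N)[O:7]/[C:2](N)=[N:1]/N>>N/N=[C:8](/N)[N:1](N)[C:2](N)=[O:7]`, the bond to be made is C8-N1 and the bond to be broken is C8-O7. The bonds that change in this step: a carbon-nitrogen bond forms, a carbon-oxygen bond breaks, a carbon-oxygen single bond becomes a double bond and a carbon-nitrogen double bond becomes a single bond; the members of its class, steps that start from one molecule, drawn from two public data sets and recomputed here, share this pattern. In the steps of one class the same bonds change and the same ones share an atom; the members have at most 9 non-hydrogen atoms.

What is the reactant? It is an open chain in which one oxygen, O7, bridges two carbons, C2 and C8. Each of these carbons carries an amino group and a double bond to a nitrogen, and that nitrogen bears an amino group of its own. On the C2 side this nitrogen is N1; on the C8 side it has no label.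

Which atoms take part? There are four: C8, O7, C2 and N1. C8 passes from O7 to N1, the two neighbours of C2. In the same step C2-O7 rises to a double bond and C2-N1 drops to a single bond. At the saddle point these reacting atoms form a ring of four atoms.

What is new in the product? N1 is now the bridge between C2 and C8, with three single bonds counting its amino group, and O7 is a terminal oxygen on C2.

Both barriers are electronic energies in the gas phase, counted from the minimum at the reactant end of the path, on geometries from B3LYP-D3(BJ)/def2-SVP. From M06-2X/def2-TZVP to ωB97M-V/def2-TZVP this step's barrier goes from 39.3 kcal/mol to 36.9 kcal/mol: by -2.4 kcal/mol. The 50 steps of its class computed alike show -2.9 kcal/mol in the median for that change, eight of ten between -4.6 kcal/mol and -2.2 kcal/mol: this step lies inside that span. The barrier at ωB97M-V/def2-TZVP of a next step computed alike is estimated by its barrier at M06-2X/def2-TZVP with the class's median added, give or take 1.7 kcal/mol: eight of ten or more of the counted steps lay inside. Two distances for this step: 2.4 kcal/mol between its barriers at M06-2X/def2-TZVP and at ωB97M-V/def2-TZVP as they stand, 0.5 kcal/mol once the median is added (36.4 kcal/mol): the latter is within the allowance. This step belongs to the 50 steps counted.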